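The question is how high the barrier of the following step stands and what its transition state looks like. The forecaster could see the two structures, the bonds that change, the level, the medium and what was asked, and it could see no number of the calculation.

As drawn, from left to right, this step is a [2+2] cycloaddition of two ketenes to a cyclobutane-1,3-dione. Partner A is `C[C:2](Cl)=[C:6]=O`, which bears C2 and C6, and partner B is `C[C:4](F)=[C:8]=O`, which bears C4 and C8. Each partner has a chain of three heavy atoms: a carbon with a methyl group and a halogen, a central carbon, and an oxygen. C2 carries the methyl group and the chlorine, and a double bond joins it to C6, which carries the oxygen. C4 carries the methyl group and the fluorine, and a double bond joins it to C8, which carries the oxygen. In the drawn product a four-membered ring of carbon atoms carries two carbonyl groups across from each other. C2-C8 and C6-C4 are the two bonds that form. C2-C6 and C4-C8 each drop to a single bond.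

The forecaster thought C2 would be the better nucleophile because chlorine would withdraw electrons less strongly than fluorine and would be more polarizable. It reasoned that fluorine should make C8 the more electrophilic site. The forecaster concluded that both effects would point the same way. C2-C8 should then stand close to a stretched single bond at the transition state, and C6-C4 should still be long. The forecaster judged that a transition state with one bond nearly made and the other barely begun would be central. The barrier should be raised by the bending of both partners out of linearity. The forecaster reasoned that both halogens would dampen the nucleophilicity of the carbons that carry them. Bringing C6 and C8 into the ring should cost energy as well.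

The calculation locates a saddle point with a single imaginary frequency of 335i cm-1. C2-C8 makes up 93% of the stretching of the two forming bonds in the imaginary mode. The optimised structure has C2-C8 measuring 1.93 Å at the transition state. The forecast of 1.85 Å for C2-C8 came out 0.08 Å too short, which counts as a hit. The other new contact is C6-C4 measuring 2.87 Å. The forecast of 2.65 Å for C6-C4 came out 0.22 Å too short. The finished ring has, for comparison, C2-C8 measuring 1.55 Å at the product end of the path and C6-C4 measuring 1.56 Å.

The charges are IAO charges and the bond orders are of Wiberg's kind, in the IAO basis, at B3LYP-D3(BJ)/def2-SVP. The saddle point then offers C2-C8 with a bond order of 0.45 at the transition state and C6-C4 with a bond order of 0.04. The two drawn double bonds stand at C2-C6 with a bond order of 1.32 and C4-C8 with a bond order of 1.56. As for progress, C2-C8 has made 50% of its change in bond order, and C6-C4 has made 4% of its change in bond order. On average the two forming bonds stand at 27% of their change in bond order. The blind forecast that the transition state would be central does not hold: the saddle point is early. Between the two molecules, partner A has given up 0.33 e of charge at the transition state, and partner B has taken up 0.33 e of charge at the transition state. On the orbital side, the gap from the HOMO of partner A to the LUMO of partner B at B3LYP-D3(BJ)/def2-SVP, 4.3 eV, and the gap from the HOMO of partner B to the LUMO of partner A at B3LYP-D3(BJ)/def2-SVP, 4.2 eV, are about the same.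

Energy comes next. The level is ωB97X-D/def2-TZVP//B3LYP-D3(BJ)/def2-SVP in the gas phase and the energies are given in free energy (harmonic, 1 M), unless something else is named; a barrier is counted from the complex of the two partners. On deformation, the electronic distortion energy of partner B at B3LYP-D3(BJ)/def2-SVP in the gas phase, 17.4 kcal/mol, is larger than that of partner A, 8.9 kcal/mol. Set against that deformation stands an electronic interaction energy of -24.7 kcal/mol between the two distorted partners at the transition state at B3LYP-D3(BJ)/def2-SVP in the gas phase. The step as a whole has a reaction energy in free energy (harmonic, 1 M) between the minima at the two ends of the path at ωB97X-D/def2-TZVP//B3LYP-D3(BJ)/def2-SVP in the gas phase that comes to -31.0 kcal/mol. The climb itself comes out as a 15.8 kcal/mol barrier in free energy (harmonic, 1 M) above the complex of the two partners at ωB97X-D/def2-TZVP//B3LYP-D3(BJ)/def2-SVP in the gas phase. The blind forecast of 32.0 kcal/mol for the barrier in free energy (harmonic, 1 M) above the complex of the two partners at ωB97X-D/def2-TZVP//B3LYP-D3(BJ)/def2-SVP in the gas phase came out 16.2 kcal/mol too high.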